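A tert-butyl group and a fluorine sit on the reacting carbons of these two ketenes: `CC(C)(C)[CH:5]=[C:2]=O.O=[C:4]=[CH:6]F>>CC(C)(C)[C@@H:5]1[C:2](=O)[C@@H:6](F)[C:4]1=O`. As drawn, from left to right, this step is a [2+2] cycloaddition of two ketenes to a cyclobutane-1,3-dione.

On the left stands `CC(C)(C)[CH:5]=[C:2]=O`, whose outer carbon C5 carries the tert-butyl group and one hydrogen. Its central carbon C2 is double-bonded to C5 on one side and to oxygen on the other, and it carries nothing else. On the right stands `O=[C:4]=[CH:6]F`, whose outer carbon C6 carries the fluorine and one hydrogen. Its central carbon C4 is double-bonded to C6 and to oxygen. The tert-butyl group therefore stands directly on an atom that takes a new bond, and the fluorine does the same on the other ketene.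

Each ketene brings one carbon-carbon double bond to the reaction. The outer carbon of the tert-butyl ketene joins the central carbon of the fluoro ketene: C5-C4 forms. The outer carbon of the fluoro ketene joins the central carbon of the tert-butyl ketene: C2-C6 forms. C5-C2 drops to a single bond, and C6-C4 drops to a single bond. Two bonds form and none breaks, and both carbon-oxygen double bonds stay as drawn.

The new ring has four carbons, in the sequence C5, C2, C6, C4. C2 and C4 stand opposite each other in it, each bearing a ketone oxygen. C5 keeps its tert-butyl group and hydrogen, C6 keeps its fluorine and hydrogen, and both are now stereocentres with a drawn configuration.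

Barriers from the separated molecules, in electronic energy, in the gas phase, on geometries optimised at B3LYP-D3(BJ)/def2-SVP. This step's barrier is 2.9 kcal/mol at B3LYP-D3(BJ)/def2-SVP and 5.2 kcal/mol at B3LYP-D3(BJ)/def2-TZVP: it moves by +2.3 kcal/mol. For that change the class's median is +3.0 kcal/mol over 99 steps computed alike; eight of ten lie between +1.7 kcal/mol and +4.0 kcal/mol; this step lies inside that span. For a next step of this class computed alike: add the class's median to the barrier at B3LYP-D3(BJ)/def2-SVP and allow for 1.3 kcal/mol: so near the sum came to the barrier at B3LYP-D3(BJ)/def2-TZVP in eight of ten or more of these steps. This step's own sum, 5.9 kcal/mol, misses its barrier at B3LYP-D3(BJ)/def2-TZVP by 0.7 kcal/mol: within the allowance.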